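Notes to self, reading the drawing from the reacting atoms outward. In `C/[CH:6]=[CH:7]/[CH2:4][SiH2:1]C1CCCC1`, Si1 carries two hydrogens and a cyclopentyl group, and its fourth bond goes to C4. C4 is a methylene carbon, with two hydrogens and C7 as its other neighbours. C7 has one hydrogen and is double-bonded to C6. C6 has one hydrogen and a methyl group. The double bond between C7 and C6 is drawn trans. The product is `C[C@H:6]([CH:7]=[CH2:4])[SiH2:1]C1CCCC1`. There Si1 keeps its two hydrogens and its cyclopentyl group, and its fourth bond goes to C6. C6 now holds four different groups: a hydrogen, the methyl group, Si1 and C7. It is drawn as a stereocentre with one defined configuration. C7 still has one hydrogen, and C4 is the methylene end of a vinyl group.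

The step drawn here, read from left to right, is a 1,3-silyl shift of an allylsilane.

Now the bookkeeping across the step. The Si1-C6 bond forms and the Si1-C4 bond breaks. C4-C7 rises to a double bond, and C7-C6 drops to a single bond. That puts two bonds to silicon in play, one made and one lost, plus two carbon-carbon bonds that trade order. Each carbon keeps the hydrogens it has, and the methyl group stays on C6. The cyclopentyl group is a ring of five carbons. It comes through the step unchanged. Reactant and product are isomers, with the same atoms on both sides. So the silyl group goes from one end of the chain of C4, C7 and C6 to the other end, and the double bond goes the opposite way along the same three carbons. Seen from silicon, the carbon it leaves bears two hydrogens, and the carbon it arrives at bears a hydrogen and the methyl group. The double bond starts internal, with a carbon group at each of its two carbons, and ends terminal, with C4 as the bare methylene end. The atoms to watch along the path are Si1, C4 and C6, with C7 in the middle of the chain.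

How far a bond has come means the share that it has made of its change in Wiberg bond order between the path's two ends; energies are electronic, at B3LYP-D3(BJ)/def2-SVP, in the gas phase, counted from the minimum at the reactant end of the path. This step's barrier is 48.9 kcal/mol and its reaction energy +3.7 kcal/mol. The saddle point has Si1-C6 at 2.32 Å (bond order 0.27) and Si1-C4 at 2.33 Å (bond order 0.26). On the mean the two forming and breaking bonds have come 51% of their way at the saddle point; the 45 steps of its class computed alike show a median of 52%, eight of ten between 50% and 54%: this step lies at the lower edge of that span, within a point of its end. Halved at the median of their reaction energies, +4.2 kcal/mol, these steps show a median of 51% at the saddle points of the less uphill half and of 53% in the other half: in this class the bonds have come less far at the saddle points of the less uphill steps; this step is of the less uphill half. Three classes, computed alike and ordered by their median reaction energies, each with that median and, behind it, the median of how far the bonds have come at its saddle points: a 1,3-dipolar cycloaddition of an azide to an alkyne, 153 steps: -66.5 kcal/mol, 22%; a [2+2] cycloaddition of a ketene with an alkene to a cyclobutanone, 53 steps: -28.4 kcal/mol, 41%; this step's class, 45 steps: +4.2 kcal/mol, 52%. Of every 100 steps of this step's class 0 have the bond in Si1-C6's place further along at the saddle point, 100 the one in Si1-C4's place, and in 0 the two are level or no call can be made; in this step Si1-C4 is the further along. In this step's class the bonds have come within 2 points of the class's median in eight of ten or more of the steps: so much to allow for on a next step of the class; less far the less uphill that next step is.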